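What happens in this step, bond by bond, and what do I allow for in its barrier on a next step of the same kind?

Let us start from what the drawing puts on or next to the reacting atoms: `[CH:1]#[N+:6][S-:4].CC/[CH:3]=[CH:8]/C=O>>CC[C@H:3]1[S:4][N:6]=[CH:1][C@@H:8]1C=O`. As drawn, from left to right, this step is a 1,3-dipolar cycloaddition of a nitrile sulfide to an alkene. In the small molecule, C1 carries one hydrogen and is joined to N6 by a triple bond. N6 bears the formal positive charge and is bonded to S4, which bears the formal negative charge. C1 and S4 are the two ends of this chain of three heavy atoms, and these two ends take up the new bonds. In the other molecule, C3 and C8 are the two carbons of the double bond, with the ethyl group and the formyl group drawn trans across it. C3 carries one hydrogen and the ethyl group. C8 carries one hydrogen and the formyl group, bonded through its carbonyl carbon. These two groups carry no labels, and no bond inside them changes.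

Now the changes, read from left to right. C1-C8 forms, joining the hydrogen-bearing end of the chain to the alkene carbon that holds the formyl group. S4-C3 forms, joining the sulfur to the alkene carbon that holds the ethyl group. C8-C3 drops to a single bond. C1-N6, a triple bond on the left, is drawn as a double bond on the right, and the two formal charges are gone. The product holds a new five-membered ring, in which C3 and C8 are stereocentres that bear the ethyl and formyl groups.

The geometries come from B3LYP-D3(BJ)/def2-SVP; the barriers, electronic energies in the gas phase, count from the separated molecules. +2.0 kcal/mol: by so much this step's barrier moves from B3LYP-D3(BJ)/def2-SVP, 2.4 kcal/mol, to B3LYP-D3(BJ)/def2-TZVP, 4.4 kcal/mol. Eight of ten of the 462 steps of its class computed alike show a move between +2.2 kcal/mol and +4.2 kcal/mol, with a median of +3.0 kcal/mol: this step lies under the lower end of that span. Add the class's median to a barrier at B3LYP-D3(BJ)/def2-SVP: in eight of ten or more of these steps the sum lay within 1.2 kcal/mol of the barrier at B3LYP-D3(BJ)/def2-TZVP; on a next step of the class allow for as much. On this step itself 2.4 kcal/mol with the median added gives 5.4 kcal/mol, 1.0 kcal/mol from the 4.4 kcal/mol at B3LYP-D3(BJ)/def2-TZVP: within that allowance; that allowance is the span's longer side: a step can lie beyond the nearer end of the span and within the allowance; taken as it is, the barrier at B3LYP-D3(BJ)/def2-SVP misses that at B3LYP-D3(BJ)/def2-TZVP by 2.0 kcal/mol; this step is one of the 462 steps counted.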